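Question: what does "the barrier" mean for the endo addition of `CO/C=C/C#N` to `Clc1ccco1`, and which numbers can carry that name?

Begin with the groups as drawn. In the furan `Cl[c:4]1o[cH:8][cH:9][cH:6]1`, C4 bears the chlorine and is joined to the ring oxygen; C8, on the other side of that oxygen, bears only hydrogen. In the alkene `CO/[CH:5]=[CH:3]/C#N`, C5 bears the methoxy group and C3 bears the cyano group. C4-C5 forms and C8-C3 forms, and the ring oxygen ends as the bridge in `CO[C@@H]1[C@@H](C#N)[C@H]2C=C[C@]1(Cl)O2`. The reacting atoms make a ring of six atoms at the saddle point.

The forecaster reasoned that the furan would give up the stabilisation of its conjugated ring on the way to the product. It reasoned that the methoxy group would feed electron density into the double bond and should weaken the demand set up by the cyano group. The chlorine was expected to draw density from C4, the terminus that has to bond to C5. All three points should push the barrier up, in the forecaster's view. For the reaction energy the forecaster argued that two new carbon-carbon single bonds would outweigh the lost pi bonds and furan conjugation, and that the oxygen bridge and the three neighbouring substituents should reduce the release.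

Now an energy is needed, and with it a convention: energies are given in electronic energy at ωB97M-V/def2-TZVP//B3LYP-D3(BJ)/def2-SVP in the gas phase, unless something else is named, and a barrier is counted from the separated molecules. For this saddle point the calculation gives a barrier in electronic energy above the separated molecules at ωB97M-V/def2-TZVP//B3LYP-D3(BJ)/def2-SVP in the gas phase that comes to 27.0 kcal/mol. The blind forecast of 23.0 kcal/mol for the barrier in electronic energy above the separated molecules at ωB97M-V/def2-TZVP//B3LYP-D3(BJ)/def2-SVP in the gas phase was 4.0 kcal/mol too low. The product side shows a -9.2 kcal/mol reaction energy in electronic energy between the separate, relaxed molecules of the two sides at ωB97M-V/def2-TZVP//B3LYP-D3(BJ)/def2-SVP in the gas phase. On that quantity, the blind forecast of -13.0 kcal/mol for the reaction energy in electronic energy between the separate, relaxed molecules of the two sides at ωB97M-V/def2-TZVP//B3LYP-D3(BJ)/def2-SVP in the gas phase was 3.8 kcal/mol too low.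

The starting point of the count comes next. With the other zero the same saddle point has a barrier in electronic energy above the complex of the two partners at ωB97M-V/def2-TZVP//B3LYP-D3(BJ)/def2-SVP in the gas phase that comes to 32.7 kcal/mol. At the geometry's own level, counted from the complex of the two partners the barrier in electronic energy at B3LYP-D3(BJ)/def2-SVP in the gas phase is 7.8 kcal/mol higher than counted from the separated molecules. One caution: in a basis of this size each partner borrows the other's basis functions once the two are close, which lowers the complex and the transition state by a few kcal/mol against the separated molecules (basis-set superposition).

Then the level of theory, on unchanged geometries: the barrier in electronic energy above the separated molecules in the gas phase, always with the saddle point and the minima on both sides as optimised at B3LYP-D3(BJ)/def2-SVP, comes to 23.6 kcal/mol at B3LYP-D3(BJ)/def2-SVP, 20.2 kcal/mol at PBE0-D3(BJ)/def2-SVP, 30.4 kcal/mol at ωB97X-D/def2-TZVP and 27.0 kcal/mol at ωB97M-V/def2-TZVP. Against the geometry's own level, going from B3LYP-D3(BJ)/def2-SVP to PBE0-D3(BJ)/def2-SVP//B3LYP-D3(BJ)/def2-SVP, in electronic energy in the gas phase, lowers the barrier, counted from the separated molecules, by 3.4 kcal/mol. In the other direction, going from B3LYP-D3(BJ)/def2-SVP to ωB97X-D/def2-TZVP//B3LYP-D3(BJ)/def2-SVP, in electronic energy in the gas phase, raises the barrier, counted from the separated molecules, by 6.8 kcal/mol.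

The medium is treated at the end. For acetonitrile, going from the gas phase to the SMD (solvation model based on density) continuum model of acetonitrile at B3LYP-D3(BJ)/def2-SVP, in electronic energy, moves the barrier, counted from the separated molecules, by 0.7 kcal/mol, which counts as about the same. For toluene, going from the gas phase to the SMD (solvation model based on density) continuum model of toluene at B3LYP-D3(BJ)/def2-SVP, in electronic energy, moves the barrier, counted from the separated molecules, by 0.8 kcal/mol, which counts as about the same.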